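All four paths start from the same pair of molecules, the diene `N#C/[CH:1]=[CH:6]/[CH:8]=[CH2:9]` and the thioketone `C[C:5](c1ncco1)=[S:4]`. In the diene, C1 carries the cyano group and C9 is the methylene end. In the thioketone, C5 carries a methyl group and an oxazole ring, and it is doubly bonded to S4. Every path joins C5 to one end of the diene and S4 to the other, so two bonds form and a new ring closes. In each of them C1-C6 drops to a single bond, C8-C9 drops to a single bond, C5-S4 drops to a single bond and C6-C8 rises to a double bond. The reacting atoms form a ring of six atoms at every transition state.

Where, then, is the fork? Does sulfur go to the less-substituted end, C9, or to the more-substituted end, C1? With sulfur at C9, the new bonds are C9-S4 and C1-C5, as drawn in `N#C/[CH:1]=[CH:6]/[CH:8]=[CH2:9].C[C:5](c1ncco1)=[S:4]>>C[C@:5]1(c2ncco2)[C@@H:1](C#N)[CH:6]=[CH:8][CH2:9][S:4]1`. The cyano-bearing carbon C1 is then bonded to C5 in the ring. With sulfur at C1, the new bonds are C1-S4 and C9-C5, as drawn in `N#C/[CH:1]=[CH:6]/[CH:8]=[CH2:9].C[C:5](c1ncco1)=[S:4]>>C[C@:5]1(c2ncco2)[CH2:9][CH:8]=[CH:6][C@H:1](C#N)[S:4]1`, and the cyano-bearing carbon is bonded to S4.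

Each of these two choices comes in an endo and an exo form. With sulfur at C9, the endo path leads to `C[C@@:5]1(c2ncco2)[S:4][CH2:9][CH:8]=[CH:6][C@@H:1]1C#N` and the exo path to `C[C@:5]1(c2ncco2)[S:4][CH2:9][CH:8]=[CH:6][C@@H:1]1C#N`. With sulfur at C1, the endo path leads to `C[C@]1(c2ncco2)CC=C[C@@H](C#N)S1` and the exo path to `C[C@]1(c2ncco2)CC=C[C@H](C#N)S1`. The two products of a pair share one ring and differ in their drawn stereochemistry. Which barrier belongs to which of the four paths?

Each path has to be followed to its transition state, and the bond orders are of Wiberg's kind, in the IAO basis, at B3LYP-D3(BJ)/def2-SVP. The endo path with sulfur at C9 has C1-C5 at 2.69 Å and C9-S4 at 2.19 Å at the transition state of the endo sulfur at less-substituted end path, and on average the two forming bonds stand at 37% of their change in bond order. The exo path with sulfur at C9 has C1-C5 at 2.79 Å and C9-S4 at 2.19 Å at the transition state of the exo sulfur at less-substituted end path, and on average the two forming bonds stand at 35% of their change in bond order.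

What of the pair with sulfur at C1? The exo path there has C9-C5 at 2.24 Å and C1-S4 at 2.44 Å at the transition state of the exo sulfur at more-substituted end path, and on average the two forming bonds stand at 39% of their change in bond order. The endo path there has C9-C5 at 2.21 Å and C1-S4 at 2.47 Å at the transition state of the endo sulfur at more-substituted end path, and on average the two forming bonds stand at 38% of their change in bond order. Where do these saddle points stand on the way to the products? The transition state is early in all four paths.

How high is each barrier? Here the level is ωB97M-V/def2-TZVP//B3LYP-D3(BJ)/def2-SVP in the gas phase, energies are told in electronic energy and a barrier is measured from the separated molecules, save where something else is named. In the calculation, in rising order of the barrier in electronic energy above the separated molecules at ωB97M-V/def2-TZVP//B3LYP-D3(BJ)/def2-SVP in the gas phase: the exo sulfur at less-substituted end path, 9.1 kcal/mol; the endo sulfur at less-substituted end path, 12.1 kcal/mol; the endo sulfur at more-substituted end path, 13.9 kcal/mol, and the exo sulfur at more-substituted end path, 14.0 kcal/mol, about the same.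

Which path of the pair with sulfur at C9 comes out ahead? The exo sulfur at less-substituted end path is favoured over the endo sulfur at less-substituted end path, of the paths computed. Between these two, the barrier in electronic energy above the separated molecules at ωB97M-V/def2-TZVP//B3LYP-D3(BJ)/def2-SVP in the gas phase of the exo sulfur at less-substituted end path lies 3.0 kcal/mol below that of the endo sulfur at less-substituted end path. Across the fork, the barrier in electronic energy above the separated molecules at ωB97M-V/def2-TZVP//B3LYP-D3(BJ)/def2-SVP in the gas phase of the exo sulfur at less-substituted end path lies 4.9 kcal/mol below that of the exo sulfur at more-substituted end path. For the endo form with sulfur at C1, the barrier in electronic energy above the separated molecules at ωB97M-V/def2-TZVP//B3LYP-D3(BJ)/def2-SVP in the gas phase of the endo sulfur at more-substituted end path lies 4.8 kcal/mol above that of the exo sulfur at less-substituted end path.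

What sets the transition states apart? Which of the two new bonds has come further in each? At the transition state of the endo sulfur at less-substituted end path, C9-S4 is further along than C1-C5, and at the transition state of the exo sulfur at less-substituted end path, C1-C5 is less advanced than C9-S4. With sulfur at C1, at the transition state of the exo sulfur at more-substituted end path, C1-S4 and C9-C5 are about equally far along, and at the transition state of the endo sulfur at more-substituted end path, C1-S4 and C9-C5 are about equally far along. Set side by side, in rising order of the synchronicity at the transition state: the exo sulfur at less-substituted end path, 0.43, and the endo sulfur at less-substituted end path, 0.47, about the same; the exo sulfur at more-substituted end path, 0.96, and the endo sulfur at more-substituted end path, 0.99, about the same.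

And the products of the four paths? In rising order of the reaction energy in electronic energy between the separate, relaxed molecules of the two sides at ωB97M-V/def2-TZVP//B3LYP-D3(BJ)/def2-SVP in the gas phase: the endo sulfur at more-substituted end path, -36.2 kcal/mol, and the endo sulfur at less-substituted end path, -35.8 kcal/mol, and the exo sulfur at less-substituted end path, -35.8 kcal/mol, about the same; the exo sulfur at more-substituted end path, -34.2 kcal/mol.

How do the barriers read at the level of the geometries? With sulfur at C9, the calculation comes to a barrier on the exo sulfur at less-substituted end path of 1.3 kcal/mol in electronic energy above the separated molecules at B3LYP-D3(BJ)/def2-SVP in the gas phase, and to a barrier on the endo sulfur at less-substituted end path of 5.1 kcal/mol in electronic energy above the separated molecules at B3LYP-D3(BJ)/def2-SVP in the gas phase. With sulfur at C1, it comes to a barrier on the exo sulfur at more-substituted end path of 8.7 kcal/mol in electronic energy above the separated molecules at B3LYP-D3(BJ)/def2-SVP in the gas phase, and to a barrier on the endo sulfur at more-substituted end path of 8.6 kcal/mol in electronic energy above the separated molecules at B3LYP-D3(BJ)/def2-SVP in the gas phase.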